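The step as drawn is `[CH2:8]=[N+:3]=[N-:7].C[C:5]#[C:6]c1cccc(F)c1>>C[C:5]1=[C:6](c2cccc(F)c2)[N:7]=[N:3][CH2:8]1`. What stands on the reacting atoms? In the first molecule, C8 is a methylene end, bonded to N3 and to two hydrogens; N3 carries a formal positive charge and N7, at the end of the chain, a formal negative charge. In the second molecule, C5 bears a methyl group and C6 bears a phenyl ring with a fluorine atom meta to the alkyne. Two bonds form, C8-C5 and N7-C6, and the atoms C5, C6, N7, N3 and C8 close a five-membered ring in the product. C8-N3 drops to a single bond, and C5-C6 drops from a triple to a double bond. As drawn, from left to right, this step is a 1,3-dipolar cycloaddition of a diazo compound to an alkyne.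

What has to be known next is where the structures come from. The saddle point and the minima on both sides were optimised at B3LYP-D3(BJ)/def2-SVP, and at that saddle point the reacting atoms form a ring of five atoms. Every other level here is a single point on those geometries. So a sceptic has two questions. How high is the barrier at the level that supplied the geometries? And what does each other level give for the same saddle point?

A number needs its terms: unless something else is named, an energy here is an electronic energy at B3LYP-D3(BJ)/def2-SVP in the gas phase and a barrier is counted from the separated molecules. The calculation puts the reference at a barrier of 15.4 kcal/mol above the separated molecules, in electronic energy at B3LYP-D3(BJ)/def2-SVP in the gas phase. Is that figure tied to its level? A second level, on the same structures, yields a barrier of 14.7 kcal/mol above the separated molecules, in electronic energy at PBE0-D3(BJ)/def2-SVP//B3LYP-D3(BJ)/def2-SVP in the gas phase. A third level, on those structures again, brings a barrier of 20.3 kcal/mol above the separated molecules, in electronic energy at M06-2X/def2-TZVP//B3LYP-D3(BJ)/def2-SVP in the gas phase.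

What about the two ends of the step, reactants against product? The reference level yields a reaction energy of -53.0 kcal/mol between the separate, relaxed molecules of the two sides, in electronic energy at B3LYP-D3(BJ)/def2-SVP in the gas phase. The second level brings a reaction energy of -61.6 kcal/mol between the separate, relaxed molecules of the two sides, in electronic energy at PBE0-D3(BJ)/def2-SVP//B3LYP-D3(BJ)/def2-SVP in the gas phase. The third level comes out at a reaction energy of -50.1 kcal/mol between the separate, relaxed molecules of the two sides, in electronic energy at M06-2X/def2-TZVP//B3LYP-D3(BJ)/def2-SVP in the gas phase.

How far does each barrier stand from the reference, taken level by level in the same order? With B3LYP-D3(BJ)/def2-SVP as the reference, PBE0-D3(BJ)/def2-SVP//B3LYP-D3(BJ)/def2-SVP moves the barrier, counted from the separated molecules, by no more than 0.7 kcal/mol, in electronic energy in the gas phase: the two values count as about the same. And the last level, asked the same question? With B3LYP-D3(BJ)/def2-SVP as the reference, M06-2X/def2-TZVP//B3LYP-D3(BJ)/def2-SVP gives a barrier, counted from the separated molecules, that is 4.9 kcal/mol higher, in electronic energy in the gas phase.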